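In `C(COc1ccn2c([c:3]1[Cl:6])nnc2CC1CC1)c1ccccc1.c1ccc[n-:2]1>>[Cl-:6].c1cc[n:2](-[c:3]2c(ccn3c2nnc3CC2CC2)OCCc2ccccc2)c1` we have two bonds to deal with: C3-N2 forms and Cl6-C3 breaks. The change drawn is an attack by an anionic nucleophile on an aromatic carbon that carries a halogen. Let us read the surroundings of the reacting atoms off the board. C3 carries Cl6 and is bonded to two ring carbons. One of those neighbours bears the ether oxygen of the phenylethyl chain; the other is a ring-fusion carbon bonded to two nitrogens. The cyclopropylmethyl group stands on the far side of the fused rings, on a carbon that has no bond to C3. The pyrrolide carries its formal negative charge on N2, and that nitrogen bears no hydrogen. On the product side, Cl6 stands alone as chloride, and N2 is bonded to C3 with its own ring intact.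

We put our questions on the board. How long are C3-N2 and Cl6-C3 in the transition state? Which of the two has changed further there? Which partner gives up electrons to the other? And how high does the barrier lie?

We take the bond to chlorine in the reactant, where the computation returns Cl6-C3 measuring 1.72 Å at the reactant end. Beside that picture we set the saddle point, with C3-N2 of length 1.96 Å and Cl6-C3 at 1.76 Å in the transition structure. The third picture is the product, with C3-N2 of length 1.42 Å at the path's end.

Now we want a measure of bonding to write beside these lengths. A word on that measure: GFN2-xTB supplied charges and Wiberg bond orders. The saddle point has C3-N2 with a bond order of 0.42 at the saddle point and Cl6-C3 with a bond order of 0.94.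

Which way does the charge go between the partners? The pyrrolide has given up charge at the transition state, and the substrate has taken up charge at the saddle point.

That leaves the energies. Both geometries and energies stem from the neural network potential OrbMol v2. One convention for us to keep in mind: gas-phase free energy (298 K and 1 atm, Grimme's treatment of low modes) is meant, counted from the partners' complex, unless noted. How high is the climb? It comes out as a barrier of 29.1 kcal/mol. And where does the step finish? The balance of the step is a reaction energy that comes to -21.0 kcal/mol from the first minimum to the last, with the products still together as one complex. The path started from one initial conformer. The potential was built to copy ωB97M-V in def2-TZVPD. To match DFT on similar steps, the energy of the saddle point was lowered by three tenths of a kcal/mol.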